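Let us begin with what the forecaster can see: the structures, the two bonds that change, the level, the medium and what is asked. Any number of the calculation is hidden from it. We write the step on the board: `[nH]1c2c(cc(C)cc2)cc(c1=O)C1=N[C@@H]2N([C@@H]1[N:1](C[C@@H]1OCCC1)CCC[CH2:7][Br:4])C=C(C=C2)Cl>>[C@H]1([N+:1]2(CCC[CH2:7]2)C[C@@H]2OCCC2)N2C=C(C=C[C@@H]2N=C1c1c(=O)[nH]c2ccc(C)cc2c1)Cl.[Br-:4]`. The drawing shows a displacement of bromide by an amine of the same chain, which closes a ring. Reading the drawing, N1-C7 forms and C7-Br4 breaks. The cationic product holds a new five-membered ring, and bromide is the counterion.

What can we say from the drawing alone? The forecaster reasoned that a neutral molecule becoming a separated cation and anion in the gas phase would have little to stabilise the developing charges. It judged that this should be the main source of the barrier. The forecaster thought the four-carbon tether should place C7 close to the lone pair of N1. It argued that the framework on the neighbouring ring carbon would reduce the nucleophilicity of N1. The forecaster expected nearby parts of the large framework to offset some of this penalty by stabilising the departing bromide. Weighing these factors, it concluded that one figure for the barrier should serve. The forecaster reasoned that charge separation in the gas phase would demand substantial bond cleavage before the ions would be stabilised. It expected C7-Br4 to be stretched beyond its normal length. It also expected N1-C7 to be fairly well formed and long.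

Now we turn to the calculation. The source of the energies and structures is the neural network potential OrbMol v2. The scale is gas-phase free energy (low modes after Grimme, at 298 K and 1 atm), from the path's first minimum.

We begin with the balance of the step, a reaction energy that comes to 2.7 kcal/mol from the first minimum to the last, the products staying together as an ion pair. For the climb we write down a barrier of 28.1 kcal/mol. The blind forecast of 27.0 kcal/mol for the barrier was 1.1 kcal/mol too low. The path began from one starting conformer.

Next come the geometries. The two outer pictures frame the question, and we note a C7-Br4 separation of 1.96 Å at the reactant end and N1-C7 at 1.52 Å in the path's last minimum. GFN2-xTB supplied the bond orders, of Wiberg's kind. Between those pictures we mark N1-C7 with a bond order of 0.32 at the saddle and C7-Br4 with a bond order of 0.55. Beside these numbers we put N1-C7 at 2.06 Å at the transition state. The forecast of 2.05 Å for N1-C7 lay 0.01 Å too short. For the bond to bromine the board gets C7-Br4 at 2.52 Å at the transition state. The guess of 2.60 Å for C7-Br4 turned out 0.08 Å too long. The potential aims to copy ωB97M-V/def2-TZVPD. The reaction energy is uphill only because nothing solvates the ions in the gas phase: in a polar solvent such a ring closure runs downhill, to the ammonium salt.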